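In `C/[CH:9]=[CH:7]/[CH2:2][SiH2:6]c1cccnc1>>C[C@@H:9]([CH:7]=[CH2:2])[SiH2:6]c1cccnc1`, the bond to make is Si6-C9 and the bond to break is Si6-C2. As drawn, from left to right, this step is a 1,3-silyl shift of an allylsilane.

Reading the drawing, silicon is bonded to C2 in the reactant and to C9 in the product, the two ends of a three-carbon chain. C7 is the middle carbon of that chain. C7-C9 drops to a single bond, and C2-C7 rises to a double bond. C9 carries a methyl group on both sides of the arrow, and in the product it is a stereocentre. The silicon also holds two hydrogens and a pyridine ring, attached through a ring carbon, and these stay in place as drawn.

So how high is the saddle point between these two structures? When somebody quotes me "the barrier", which number am I getting, and how far apart are the candidates? And where does the step end, relative to where it started?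

Before any figure, I need the ground rules: the level is ωB97M-V/def2-TZVP//B3LYP-D3(BJ)/def2-SVP in the gas phase and the energies are given in electronic energy, unless something else is named; a barrier is counted from the reactant at its lowest located minimum. I start with the bare electronic energy. The calculation puts the climb from `C/C=C/C[SiH2]c1cccnc1` at a barrier of 46.1 kcal/mol in electronic energy above the reactant at its lowest located minimum at ωB97M-V/def2-TZVP//B3LYP-D3(BJ)/def2-SVP in the gas phase.

Zero-point energy is the next correction on my list. With that term included, the step carries a barrier of 45.1 kcal/mol in electronic energy with zero-point energy above the reactant at its lowest located minimum at ωB97M-V/def2-TZVP//B3LYP-D3(BJ)/def2-SVP in the gas phase.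

The enthalpy of activation is the heat content of the saddle point minus that of the reactant, with vibrational and thermal energy counted in beside the electronic energy. For this step, the climb comes out as a barrier of 44.7 kcal/mol in enthalpy above the reactant at its lowest located minimum at ωB97M-V/def2-TZVP//B3LYP-D3(BJ)/def2-SVP in the gas phase. Going from electronic energy to enthalpy at B3LYP-D3(BJ)/def2-SVP in the gas phase lowers the barrier, counted from the reactant at its lowest located minimum, by 1.4 kcal/mol.

Next comes the figure I reach for when planning a reaction. The harmonic treatment assigns this step a barrier of 46.3 kcal/mol in free energy (harmonic, 1 atm) above the reactant at its lowest located minimum at ωB97M-V/def2-TZVP//B3LYP-D3(BJ)/def2-SVP in the gas phase. Going from electronic energy to free energy (harmonic, 1 atm) at B3LYP-D3(BJ)/def2-SVP in the gas phase moves the barrier, counted from the reactant at its lowest located minimum, by 0.2 kcal/mol, which counts as about the same.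

Low modes can be handled another way. The treatment after Grimme brings a barrier of 45.8 kcal/mol in free energy (low modes after Grimme, 1 atm) above the reactant at its lowest located minimum at ωB97M-V/def2-TZVP//B3LYP-D3(BJ)/def2-SVP in the gas phase. Going from electronic energy to free energy (low modes after Grimme, 1 atm) at B3LYP-D3(BJ)/def2-SVP in the gas phase moves the barrier, counted from the reactant at its lowest located minimum, by 0.3 kcal/mol, which counts as about the same.

The standard state is the last item to change. The harmonic treatment now gives a barrier of 46.3 kcal/mol in free energy (harmonic, 1 M) above the reactant at its lowest located minimum at ωB97M-V/def2-TZVP//B3LYP-D3(BJ)/def2-SVP in the gas phase. Its Grimme counterpart gives a barrier of 45.8 kcal/mol in free energy (low modes after Grimme, 1 M) above the reactant at its lowest located minimum at ωB97M-V/def2-TZVP//B3LYP-D3(BJ)/def2-SVP in the gas phase.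

That leaves the other end of the path, the product `C=C[C@H](C)[SiH2]c1cccnc1`. The step ends with a reaction energy of 3.5 kcal/mol in electronic energy between the minima at the two ends of the path at B3LYP-D3(BJ)/def2-SVP in the gas phase. The calculation also gives a reaction energy of 3.1 kcal/mol in electronic energy between the minima at the two ends of the path at ωB97M-V/def2-TZVP//B3LYP-D3(BJ)/def2-SVP in the gas phase.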